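Look at the reaction as drawn, and start with what sits on the sulfur: `C[S@@:1](=[N:8]C(=O)CC#N)[C:4](C)(C)[CH3:7]>>C[S:1][NH:8]C(=O)CC#N.C[C:4](C)=[CH2:7]`. As drawn, from left to right, this step is a syn elimination of a sulfilimine over five centres, the nitrogen taking the beta hydrogen, giving an alkene and a sulfenamide.

What does S1 carry on the left? It carries a methyl group, a double bond to N8, and C4. And what is on C4? Two methyl groups and C7, a third methyl carbon with H7 among its three hydrogens. N8 bears an acyl group: a carbonyl carbon, then a methylene carbon, then the cyano group.

What stands on the right? Two separate molecules. The sulfenamide `C[S:1][NH:8]C(=O)CC#N` has a methyl group on S1 and a single bond from S1 to N8, and N8 carries the former H7 and the acyl group. The alkene `[CH2:7]=[C:4](C)C` has a methylene end at C7, double-bonded to C4, and C4 bears two methyl groups.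

Which bonds are new, and which are gone? H7-N8 forms. H7-C7 breaks, as H7 passes from C7 to N8. C4-S1 breaks as well, and this separates the alkene from the sulfur. C7-C4 rises to a double bond. The bond between sulfur and nitrogen, drawn double on the left, is drawn single on the right.

Electronic energies in the gas phase are used throughout; the geometries come from B3LYP-D3(BJ)/def2-SVP and stay the same at both levels; by reaction energy is meant the difference between the separate, relaxed molecules of the two sides. This step's reaction energy reads 2.0 kcal/mol at M06-2X/def2-TZVP and 3.5 kcal/mol at ωB97M-V/def2-TZVP: a shift of +1.5 kcal/mol. In this class, with 95 steps counted, the same change of level shifts the reaction energy by +1.0 kcal/mol in the median, by +0.6 kcal/mol to +1.4 kcal/mol in eight of ten; this step, one of those counted, lies over that span. On a further step of the class, the estimate of the reaction energy at ωB97M-V/def2-TZVP is the value at M06-2X/def2-TZVP plus 1.0 kcal/mol, usually to within 0.4 kcal/mol, as far as that span reaches from the median; the margin tells how well the one level can stand in for the other in this class, not how accurate either is. This step by the rule: 2.0 kcal/mol plus 1.0 kcal/mol comes to 3.0 kcal/mol, against 3.5 kcal/mol at ωB97M-V/def2-TZVP, 0.5 kcal/mol away, outside the margin; taken over unchanged, the value at M06-2X/def2-TZVP would lie 1.5 kcal/mol from the one at ωB97M-V/def2-TZVP.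

How often such an estimate holds was counted on some computed cases of the class; for further cases it may hold less often.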